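On sight of `c1c(OC2CCCC2)c(ccc1[C@]1(C[C@H]2[C@@H:8](C1)C[C@@H](C2)C(=O)O)C#N)OC.c1ccc2c(c1)C(=O)[N:2]([O:4])C2=O>>c1c(ccc(OC)c1OC1CCCC1)[C@]1(C[C@@H]2C[C@H](C[C:8]2C1)C(=O)O)C#N.c1cccc2C(=O)[N:2]([OH:4])C(c12)=O`, the eye goes at once to two spots: the oxygen radical at O4 and the tertiary hydrogen H8 on C8. As drawn, the step is a hydrogen atom transfer to the phthalimide N-oxyl radical. C8 belongs to two five-membered rings, and the ring carbon bearing the cyano and aryl groups lies two bonds from it.

The forecaster reasoned that the radical formed at C8 would have no neighbouring pi system to help it. It thought the cyano and aryl groups would stand too far off to spread the spin. The forecaster argued that their weak pull on electrons should slightly hinder attack by the electrophilic oxyl. The distant carboxylic acid group was thought to do the same. Alkyl substitution should help the step, and a slight flattening of the fused rings at the radical centre should help too.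

The forecaster judged the oxygen-hydrogen bond of the product to be relatively weak. It expected that bond to be weaker than a tertiary carbon-hydrogen bond, so the step should be uphill. Polar charge transfer from the carbon-hydrogen bond should lower the barrier somewhat. The forecaster reasoned that the attraction between the partners should add to the apparent height.

The forecaster argued that an uphill step should have a somewhat late transition state, with the hydrogen nearer oxygen than a symmetric position would put it. C8-H8 should be stretched well beyond its normal length. H8-O4 should have shortened while staying clearly longer than a finished oxygen-hydrogen bond.

For the energies, barriers are counted from the partners' complex, in gas-phase electronic energy. The origin of both energies and geometries is OrbMol v2 (a neural network potential). The potential imitates ωB97M-V with def2-TZVPD. Every electronic energy holds a correction from a small network taught on related steps at the potential's target DFT level. The transfer of H8 from C8 to O4 faces a barrier that comes to 22.1 kcal/mol. The blind forecast of 14.0 kcal/mol for the barrier lay 8.1 kcal/mol too low. The overall balance of the step is a reaction energy of 13.8 kcal/mol between the two end minima, where the products remain together as one complex. The start is one located arrangement of the partners, in one conformer, which need not be the lowest.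

Now the geometry. The partner's N2-O4 bond shows N2-O4 measuring 1.25 Å in the path's first minimum, N2-O4 at 1.33 Å at the saddle point and N2-O4 at 1.36 Å at the product end of the path. Turning to the bond that breaks, the computation shows C8-H8 at 1.09 Å at the reactant end and C8-H8 at 1.30 Å at the saddle point. The guess of 1.33 Å for C8-H8 lay 0.03 Å too long. For the bond that forms, the product shows H8-O4 measuring 0.98 Å at the path's end, and the transition state shows an H8-O4 separation of 1.23 Å in the transition state. The guess of 1.20 Å for H8-O4 turned out 0.03 Å too short. Zero-point energy is missing from the electronic energies, while a hydrogen moves in this step. Not drawn is a hydrogen bond at all three points, from a hydroxyl hydrogen that stays on its atom to a carbonyl oxygen (two bonds from N2).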